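`C/[N:7]=[N+:3](\C)[N-:5]c1ccccc1.Cl[C:2]#[CH:6]>>C[N:7]1[N:3](C)[N:5](c2ccccc2)[C:2](Cl)=[CH:6]1`

`C/[N:7]=[N+:3](\C)[N-:5]C(=O)C(F)(F)F.Cl[C:2]#[CH:6]>>C[N:7]1[N:3](C)[N:5](C(=O)C(F)(F)F)[C:2](Cl)=[CH:6]1`

The two reactions drawn here belong to one class: read from left to right, each is a 1,3-dipolar cycloaddition of an azimine to an alkyne.

The single change between the two structures is the group on N5, one of the two azimine atoms at which a new bond forms: the phenyl member carries a phenyl group there, joined through a ring carbon, and the trifluoroacetyl member carries a trifluoroacetyl group, joined through its carbonyl carbon. The rest of the drawing is common to both. Each azimine is an open chain of three nitrogen atoms, with N3 at its centre between N7 and N5. N7 bears a methyl group and is drawn double-bonded to N3; N3 bears a second methyl group and the formal positive charge; N5 bears the formal negative charge. The alkyne partner has chlorine on C2 and hydrogen on C6. Two bonds form, N7-C6 and N5-C2, and no bond is drawn as breaking. N7-N3 drops to a single bond, and C6-C2 drops to a double bond. Each product is an uncharged five-membered ring made up of N7, N3, N5, C2 and C6, in which the substituents stay on the atoms that carried them.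

The zero of both barriers is the separated molecules; each structure is the one optimised in the gas phase, and the solvent model is laid on it by a single point; no lower barrier is named where the two lie within 1.0 kcal/mol; the kind of energy and the level stay the same throughout: electronic energy, at B3LYP-D3(BJ)/def2-SVP.

In the gas phase, the phenyl member has a barrier of 11.7 kcal/mol and the trifluoroacetyl member one of 8.3 kcal/mol; the trifluoroacetyl member's is the lower by 3.4 kcal/mol.

In a conductor-like polarizable continuum model of toluene the barrier is 12.7 kcal/mol for the phenyl member and 10.6 kcal/mol for the trifluoroacetyl member; between the two lies a gap of 2.1 kcal/mol, the trifluoroacetyl member being the lower.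

With the change of medium the phenyl member's barrier moves by +1.0 kcal/mol and the trifluoroacetyl member's by +2.3 kcal/mol; taken as the trifluoroacetyl member's barrier less the phenyl member's, the gap is -3.4 kcal/mol in the gas phase and -2.1 kcal/mol in the conductor-like model of toluene, a move of 1.3 kcal/mol.

Taking the counted pairs of the class together, 532 pairs of 359 reactions, a gap moves by 0.6 kcal/mol in the median where a barrier moves by 2.0 kcal/mol (sizes alone), and by 1.2 kcal/mol or less in eight pairs of ten; where the gap is called in the gas phase, in 355 pairs, the order holds in the conductor-like model of toluene in 325, turns in 2 and is too close to call in 28; the count holds this pair too.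

With a further pair of the class in view, the gap in the conductor-like model of toluene is usually found within 1.2 kcal/mol of the gap in the gas phase; a single barrier is another matter: its median move, 2.0 kcal/mol, is at least twice the gap's, 0.6 kcal/mol; the 1.2 kcal/mol comes from the spread of the gaps' moves and holds nothing of the error of the continuum model.

This pair's gap moves by 1.3 kcal/mol, beyond the 1.2 kcal/mol that eight of ten keep; the order of the two holds, with the trifluoroacetyl member the lower in the gas phase as in the conductor-like model of toluene.

How often such an estimate holds was counted on some computed cases of the class; for further cases it may hold less often.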